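`[N-:4]=[N+:8]=[O:9].c1ccc([C:3]#[CH:1])nc1`

Here are the bonds you have to make, O9-C1 and N4-C3, in the reaction as drawn: `[N-:4]=[N+:8]=[O:9].c1ccc([C:3]#[CH:1])nc1>>c1ccc(-[c:3]2[n:4][n:8][o:9][cH:1]2)nc1`. The step drawn here, read from left to right, is a 1,3-dipolar cycloaddition of nitrous oxide to an alkyne. What are the two molecules? One is nitrous oxide, a chain of three atoms with N8 in the middle, carrying a formal positive charge, N4 at one end, carrying a formal negative charge, and O9 at the other end, with no formal charge. The other is an alkyne with a terminal carbon, C1, that bears one hydrogen, and an inner carbon, C3, that bears a pyridine ring, attached at the ring carbon next to the ring nitrogen. Which end goes to which carbon? O9 bonds to the hydrogen-bearing C1, and N4 bonds to C3, the carbon with the pyridine ring. What has to give way? No bond is drawn as breaking outright: O9-N8 and N8-N4 are double bonds in nitrous oxide, C1-C3 is a triple bond in the alkyne, and in the product all three are bonds of the new ring through C3, N4, N8, O9 and C1. The product, an oxadiazole carrying the pyridine ring on C3, is drawn with no formal charges. Every structure stays as optimised in the gas phase; a solvent model changes the energy alone; the barriers told here are electronic energies, all at B3LYP-D3(BJ)/def2-SVP; each barrier stands above the separated molecules. This step's barrier is 23.7 kcal/mol in the gas phase and 25.1 kcal/mol in a conductor-like polarizable continuum model of toluene; that makes a shift of +1.4 kcal/mol. Taking the 119 counted steps of the class together, the same change of medium shifts the barrier by +1.0 kcal/mol in the median, and by +0.8 kcal/mol to +1.3 kcal/mol in eight of ten; this step, itself counted, lies above that span. Should a further step of the class come up, add 1.0 kcal/mol to the value in the gas phase, and the result estimates that step's barrier in the conductor-like model of toluene, in most cases within 0.3 kcal/mol, the farthest that the span runs from its median; such a margin leaves the continuum model's own error aside. Worked through for this step, 23.7 kcal/mol plus 1.0 kcal/mol equals 24.7 kcal/mol; in the conductor-like model of toluene the calculation finds 25.1 kcal/mol; the gap, 0.4 kcal/mol, lies outside the margin; the barrier in the gas phase, left as it is, lies 1.4 kcal/mol from the value computed in the conductor-like model of toluene.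

How often such an estimate holds was counted on some computed cases of the class; for further cases it may hold less often.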